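Which pair of opposite ring bonds does a four-membered lactam give up when it falls apart into two unsaturated fragments? The starting structure is `C[C@H:2]1[C:7](=O)[NH:5][C@@H:3]1O`. Its ring has four atoms: C2, which carries the methyl group; the carbonyl carbon C7; the nitrogen N5; and C3, which carries the hydroxyl group. The ring bonds run C2-C7, N5-C7, C3-N5 and C3-C2. A cleavage into two pieces must cut two ring bonds that share no atom, and the ring offers two such pairs.

On path 2, written `C[C@H:2]1[C:7](=O)[NH:5][C@@H:3]1O>>[H]/[N:5]=[CH:3]/O.C[CH:2]=[C:7]=O`, C3-C2 breaks and N5-C7 breaks. The two bonds that stay in the fragments are drawn double in the products: C2-C7 rises to a double bond in the ketene `CC=C=O`, and C3-N5 rises to a double bond in `[H]/N=C/O`. On path 1, written `C[C@H:2]1[C:7](=O)[NH:5][C@@H:3]1O>>C/[CH:2]=[CH:3]/O.O=[C:7]=[NH:5]`, the roles are exchanged. There C2-C7 breaks and C3-N5 breaks, C3-C2 rises to a double bond in the enol `C/C=C/O`, and N5-C7 rises to a double bond in `N=C=O`. On either path the reacting atoms form a ring of four atoms at the transition state.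

Three questions are open. How far has each breaking bond come at its saddle point? Where along its path does each saddle point stand? How high is each barrier?

A measure of progress is needed for this: by bond order is meant the Wiberg bond order in the IAO basis, at B3LYP-D3(BJ)/def2-SVP. Path 2 comes up for inspection at this point. In the optimised saddle point C3-C2 has made 77% of its change in bond order at the transition state of path 2, while N5-C7 has made 49% of its change in bond order. As for the sequence, at the transition state of path 2, C3-C2 is further along than N5-C7. The averaged figure is the next thing to ask for: on average the two breaking bonds stand at 63% of their change in bond order at the transition state of path 2. On the position along the path, the transition state of path 2 is late.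

Path 1 is followed in the same way. At its saddle point C2-C7 has made 25% of its change in bond order at the transition state of path 1, and C3-N5 has made 83% of its change in bond order. Of this pair, C3-N5 is further along than C2-C7 at the transition state of path 1. For the pair as a whole, on average the two breaking bonds stand at 54% of their change in bond order at the transition state of path 1, and the transition state of path 1 is central.

The energies need a convention: unless something else is named, an energy here is an electronic energy at ωB97M-V/def2-TZVP on geometries from B3LYP-D3(BJ)/def2-SVP in the gas phase, and a barrier is counted from the minimum at the reactant end of the path. The two product sides come up before the barriers. In the calculation the reaction energy in electronic energy between the minima at the two ends of the path at ωB97M-V/def2-TZVP//B3LYP-D3(BJ)/def2-SVP in the gas phase on path 1, 11.8 kcal/mol, is lower than that on path 2, 26.7 kcal/mol.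

Both barriers are counted from the same lactam minimum. Computed on this common zero, from path 1 to path 2 the barrier in electronic energy above the minimum at the reactant end of the path at ωB97M-V/def2-TZVP//B3LYP-D3(BJ)/def2-SVP in the gas phase goes up by 14.2 kcal/mol, from 44.3 kcal/mol to 58.5 kcal/mol. The verdict reads accordingly: path 1 is favoured over path 2, of the paths computed.

What sets the two saddle points apart? One question is how evenly the two cleavages share the work, and here the synchronicity at the transition state of path 1, 0.47, is smaller than that at the transition state of path 2, 0.78. The other question is how much bond breaking has taken place by the time the top is reached, and on that count the mean share of their change in bond order that the two breaking bonds have made at the transition state of path 1, 54%, is smaller than that at the transition state of path 2, 63%. The barriers at the level of the geometries themselves remain to be placed. Path 2 has a barrier on path 2 of 53.9 kcal/mol in electronic energy above the minimum at the reactant end of the path at B3LYP-D3(BJ)/def2-SVP in the gas phase. Path 1 has a barrier on path 1 of 40.6 kcal/mol in electronic energy above the minimum at the reactant end of the path at B3LYP-D3(BJ)/def2-SVP in the gas phase.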